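Start with what sits on the reacting atoms in `CC(=O)/[CH:7]=[N+:2](\C)[CH2-:3].C[C:5](CO)=[CH2:9]>>CC(=O)[C@@H:7]1[N:2](C)[CH2:3][C@:5](C)(CO)[CH2:9]1`. C7 carries a methyl ketone and stands next to N2, which bears a methyl group and a formal positive charge. C3 is a bare methylene end with a formal negative charge. On the alkene, C5 carries a methyl and a hydroxymethyl group, while C9 is a bare methylene end. What has to change? Two bonds form, C7-C9 and C3-C5, and C9-C5 and C7-N2 each drop to a single bond. The product has a five-membered ring.

As drawn, from left to right, this step is a 1,3-dipolar cycloaddition of an azomethine ylide to an alkene.

What could you say from the structures alone? The forecaster reasoned that the ketone would pull electron density toward itself and lower the frontier orbitals of the dipole. It expected no electronic help from the groups on C5. The forecaster argued that the new quaternary center at C5 would raise the barrier somewhat. The forecaster reasoned that two pi bonds would become two sigma bonds. It reasoned that the ylide would be a poor resting state, so the step should be strongly exothermic.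

Time for the energies. Unless the sentence names something else, read every energy as electronic energy at ωB97M-V/def2-TZVP on geometries from B3LYP-D3(BJ)/def2-SVP in the gas phase and every barrier as measured from the separated molecules. How high is the climb? The calculation gives a 5.1 kcal/mol barrier in electronic energy above the separated molecules at ωB97M-V/def2-TZVP//B3LYP-D3(BJ)/def2-SVP in the gas phase. The blind forecast of 12.0 kcal/mol for the barrier in electronic energy above the separated molecules at ωB97M-V/def2-TZVP//B3LYP-D3(BJ)/def2-SVP in the gas phase lies 6.9 kcal/mol over the calculated value.

Now go through the kinds of energy. Zero-point energy brings a 6.6 kcal/mol barrier in electronic energy with zero-point energy above the separated molecules at ωB97M-V/def2-TZVP//B3LYP-D3(BJ)/def2-SVP in the gas phase. Enthalpy gives a 6.0 kcal/mol barrier in enthalpy above the separated molecules at ωB97M-V/def2-TZVP//B3LYP-D3(BJ)/def2-SVP in the gas phase. The free energy of activation is the difference in free energy between the saddle point and the starting state, the quantity that enters a rate. In the harmonic treatment you get a 19.7 kcal/mol barrier in free energy (harmonic, 1 atm) above the separated molecules at ωB97M-V/def2-TZVP//B3LYP-D3(BJ)/def2-SVP in the gas phase. Treating the low modes after Grimme yields a 20.2 kcal/mol barrier in free energy (low modes after Grimme, 1 atm) above the separated molecules at ωB97M-V/def2-TZVP//B3LYP-D3(BJ)/def2-SVP in the gas phase. The standard state comes next: the harmonic treatment gives a 17.8 kcal/mol barrier in free energy (harmonic, 1 M) above the separated molecules at ωB97M-V/def2-TZVP//B3LYP-D3(BJ)/def2-SVP in the gas phase, and the Grimme treatment gives an 18.3 kcal/mol barrier in free energy (low modes after Grimme, 1 M) above the separated molecules at ωB97M-V/def2-TZVP//B3LYP-D3(BJ)/def2-SVP in the gas phase.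

From where is all this counted? Every barrier so far starts from the separated molecules. The two partners also form a complex, and from that minimum you get a 9.4 kcal/mol barrier in electronic energy above the complex of the two partners at ωB97M-V/def2-TZVP//B3LYP-D3(BJ)/def2-SVP in the gas phase. The same complex gives an 11.8 kcal/mol barrier in free energy (low modes after Grimme, 1 M) above the complex of the two partners at ωB97M-V/def2-TZVP//B3LYP-D3(BJ)/def2-SVP in the gas phase. How far apart do the two zeros lie? Counted from the complex of the two partners the barrier in electronic energy at B3LYP-D3(BJ)/def2-SVP in the gas phase is 5.5 kcal/mol higher than counted from the separated molecules. One caution: in a basis of this size each partner borrows the other's basis functions once the two are close, which lowers the complex and the transition state by a few kcal/mol against the separated molecules (basis-set superposition).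

Where does the step lead? The step has a -64.1 kcal/mol reaction energy in electronic energy between the separate, relaxed molecules of the two sides at ωB97M-V/def2-TZVP//B3LYP-D3(BJ)/def2-SVP in the gas phase. The blind forecast of -46.0 kcal/mol for the reaction energy in electronic energy between the separate, relaxed molecules of the two sides at ωB97M-V/def2-TZVP//B3LYP-D3(BJ)/def2-SVP in the gas phase lies 18.1 kcal/mol over the calculated value. The path has a -51.3 kcal/mol reaction energy in electronic energy between the minima at the two ends of the path at ωB97M-V/def2-TZVP//B3LYP-D3(BJ)/def2-SVP in the gas phase. It also has a -41.9 kcal/mol reaction energy in electronic energy between the minima at the two ends of the path at B3LYP-D3(BJ)/def2-SVP in the gas phase.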